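Which bonds change in the step `C[C:4]#[N+:1][N-:3]c1ccc(F)cc1.N#CC[N:7]=[CH2:6]>>C[C:4]1=[N:1][N:3](c2ccc(F)cc2)[CH2:6][N:7]1CC#N`, how far have they come at the transition state, and how high is its barrier?

C4 carries a methyl group and is joined to N1; N1 stands between C4 and N3, and N3 carries an aromatic ring with a fluorine on it. In the other molecule, N7 carries a cyanomethyl group and is double-bonded to C6, a methylene end with nothing but hydrogens on it. The step drawn here, read from left to right, is a 1,3-dipolar cycloaddition of a nitrile imine to an imine. Partner A is `C[C:4]#[N+:1][N-:3]c1ccc(F)cc1`, which bears N1, N3 and C4, and partner B is `[CH2:6]=[N:7]CC#N`, which bears C6 and N7.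

Two bonds form, C4-N7 and N3-C6. The product is drawn with a ring of five atoms. N7-C6 drops to a single bond, and C4-N1 is drawn triple on the left and double on the right. Three questions are open: how far has each new bond come at the transition state, which partner gives electrons, and what does the bending of each partner cost?

By bond order is meant the Wiberg bond order in the IAO basis, by charge the IAO charge, at B3LYP-D3(BJ)/def2-SVP. At the transition state the reacting atoms form a ring of five atoms, and the optimised structure has 2.16 Å for C4-N7 and 2.31 Å for N3-C6 at the transition state. How far has each new bond come? C4-N7 stands at 24% of its change in bond order, and N3-C6 stands at 23% of its change in bond order. At the transition state, C4-N7 and N3-C6 are about equally far along. Of the bonds already present, the saddle point has a bond order of 2.12 for C4-N1 at the transition state, a bond order of 1.69 for N7-C6 and a bond order of 1.32 for N1-N3. The transition state is early, and the path runs in one stage.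

Which partner gives electrons? Partner A has given up 0.06 e of charge at the transition state, and partner B has taken up 0.06 e of charge at the transition state. On the side of the frontier orbitals, the gap from the HOMO of partner A to the LUMO of partner B at B3LYP-D3(BJ)/def2-SVP, 4.3 eV, is smaller than the gap from the HOMO of partner B to the LUMO of partner A at B3LYP-D3(BJ)/def2-SVP, 6.7 eV.

Now the energies. The setting, unless another is named: electronic energy with zero-point energy, ωB97M-V/def2-TZVP//B3LYP-D3(BJ)/def2-SVP, the gas phase, with a barrier measured from the separated molecules. What does it cost to bend each partner into shape? For this question, the electronic distortion energy of partner B at B3LYP-D3(BJ)/def2-SVP in the gas phase, 3.0 kcal/mol, is smaller than that of partner A, 12.3 kcal/mol. Beside these costs stands an electronic interaction energy of -19.5 kcal/mol between the two distorted partners at the transition state at B3LYP-D3(BJ)/def2-SVP in the gas phase.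

How high is the barrier? The calculation gives a barrier that comes to 0.3 kcal/mol above the separated molecules, in electronic energy with zero-point energy at ωB97M-V/def2-TZVP//B3LYP-D3(BJ)/def2-SVP in the gas phase. From the other starting point, the step shows a barrier that comes to 10.7 kcal/mol above the complex of the two partners, in electronic energy with zero-point energy at ωB97M-V/def2-TZVP//B3LYP-D3(BJ)/def2-SVP in the gas phase. Where does the step end? It ends with a -61.2 kcal/mol reaction energy between the separate, relaxed molecules of the two sides, in electronic energy with zero-point energy at ωB97M-V/def2-TZVP//B3LYP-D3(BJ)/def2-SVP in the gas phase.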